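Which bonds form and which break in the two cases taken up here, `C[N:10](C)[C:8](C)(C)[NH:9][CH3:1]>>C[C:8](C)=[NH:9].C[N:10](C)[CH3:1]`, the first reaction, and `[H]/N=[CH:5]/[C:12](=C)[C:6](C)=O>>C[CH:6]=O.C=[C:12]=[C:5]=N`, the second reaction?

The first reaction carries a methyl group from one nitrogen to another. The carbon of that group is C1. The bond C1-N10 forms and the bond C1-N9 breaks. In the same step N10-C8 breaks, and C8-N9 rises to a double bond. The reacting atoms C1, N9, C8 and N10 form a ring of four atoms at the transition state. The reactant, `C[N:10](C)[C:8](C)(C)[NH:9][CH3:1]`, has a central carbon, C8, that bears two methyl groups and both nitrogens. N10 carries two methyl groups of its own; N9 carries C1 and one hydrogen. C8 begins with four single bonds and ends with a double bond to N9 and single bonds to its two methyl groups. N9 ends with that double bond and a single bond to its hydrogen. N10 keeps three bonds throughout: it exchanges C8 for C1. At the end stand `C[C:8](C)=[NH:9]`, an imine, and `C[N:10](C)[CH3:1]`, trimethylamine, in which N10 bears three methyl groups, C1 among them. Every hydrogen of this drawing sits on a methyl group or on N9, and each stays on the atom that holds it at the start.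

The second reaction carries a hydrogen, H5, from one carbon to another. The bond C6-H5 forms and the bond C5-H5 breaks. In the same step C6-C12 breaks, and C12-C5 rises to a double bond. Here the reacting atoms H5, C5, C12 and C6 form a ring of four atoms at the transition state. The reactant, `[H]/N=[CH:5]/[C:12](=C)[C:6](C)=O`, is built around C12, a carbon that carries a methylene group through a double bond and has C5 and C6 as its other neighbours. C5 is an imine carbon: it bears H5 and a double bond to a nitrogen that carries its own hydrogen. C6 is the carbon of a ketone group, with a methyl group and a double bond to oxygen. C6 exchanges C12 for H5 and keeps its methyl group and its oxygen. C12 ends bonded to the methylene carbon and C5 alone, with a double bond to each. At the end stand `C[CH:6]=O`, acetaldehyde, and `C=[C:12]=[C:5]=N`, a chain of four heavy atoms joined by three double bonds in a row: the methylene carbon, C12, C5 and the nitrogen. The double bonds to oxygen, to the imine nitrogen and to the methylene group stand on both sides of the drawing.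

Side by side, the drawings share a plan. In each reaction the moving unit starts on one end of a chain of three atoms and ends on the other end. The bond from the middle atom to the receiving atom breaks, and the bond from the middle atom to the giving atom rises to a double bond. The drawings part in what moves and in what the chain is made of. In the first reaction a methyl carbon moves along a chain of nitrogen, carbon and nitrogen; in the second reaction a hydrogen moves along a chain of three carbons. The reactant of the first reaction is saturated throughout, and its two nitrogens are amine nitrogens. The reactant of the second reaction holds a ketone group, an imine and a methylene group. Neither drawing carries a formal charge on any atom, and no drawn molecule of either reaction holds a ring.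

For the pair as a whole, in the second reaction a hydrogen is among the atoms whose bonds form or break, in the first reaction none is; both start from one molecule and end as more than one; the two are paired because their electronic barriers lie within 5.0 kcal/mol, their heavy atoms within three, they share no molecule and are not of one class.

In the drawing of the second reaction the hydrogens sit on the methyl group, the methylene group, the imine nitrogen and the imine carbon, and the one on the imine carbon is the one that moves.

Each barrier is counted from the minimum at the reactant end of the path; all stand at ωB97M-V/def2-TZVP on geometries from B3LYP-D3(BJ)/def2-SVP in the gas phase. Zero-point and thermal terms come from a frequency calculation at B3LYP-D3(BJ)/def2-SVP, at 298.15 K.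

For the first reaction, in kcal/mol: 87.7 in electronic energy, 84.8 with zero-point energy, 84.7 as an enthalpy, 85.3 as a free energy (harmonic, 1 atm), 85.2 as a free energy (low modes after Grimme, 1 M).

From electronic energy to free energy, the second reaction's barrier in kcal/mol reads 87.9 (electronic energy), 82.9 (zero-point energy added), 82.8 (enthalpy), 83.5 (free energy, harmonic, 1 atm), 83.1 (free energy, low modes after Grimme, 1 M).

A move of the standard state from 1 atm to 1 M changes neither free-energy barrier: one species goes in and one saddle point comes out in each reaction. Apart from the standard state, the last step moves the first reaction's barrier by about -0.2 and the second's by about -0.5 kcal/mol: the low modes' treatment after Grimme.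

In electronic energy the two barriers lie within 1.0 kcal/mol of each other; in free energy (low modes after Grimme, 1 M) the first reaction's is the higher by 2.1 kcal/mol. Step by step, the first reaction's barrier less the second's changes by +2.1 with zero-point energy, by 0.0 on the way to enthalpy, by -0.1 on the way to free energy and by +0.3 kcal/mol in the last step: together +2.3 kcal/mol, from -0.2 kcal/mol in electronic energy to +2.1 kcal/mol in free energy (low modes after Grimme, 1 M); a plus raises the first reaction's barrier against the second's. Of the four steps zero-point energy moves the gap most; that step leads in 81 of every 100 pairs of this kind (a hydrogen at the changing bonds in one reaction alone; both from one molecule to more than one) chosen as this one is, computed alike, in which one step leads at all. With zero-point energy the second reaction's barrier changes by -5.0 and the first reaction's by -2.9 kcal/mol: the lower step is the second reaction's.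

In the drawing of the second reaction the bond C5-H5 that breaks sits on the imine carbon, the atom between the nitrogen and C12.

Before anything changes the first reaction has sixteen bonds to hydrogen as drawn, the second seven. Above 2,500 cm-1 the first reaction has sixteen modes in the reactant and sixteen at the saddle point, the second seven and six; in both the first count equals the number of bonds to hydrogen atoms; in the second reaction one bond to hydrogen breaks, C5-H5, and one such mode is missing at the saddle point; in the first reaction none breaks and none is missing. The first reaction's zero-point step has +0.5 from the modes above 2,500 cm-1 and -3.4 kcal/mol from all other modes together, the second's -4.3 and -0.7 kcal/mol: the part of the modes above 2,500 cm-1 is the lower in the second reaction.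

As in 82 of 100 pairs of this kind, the reaction with a hydrogen among the atoms whose bonds form or break has the lower zero-point step; this share is counted over all pairs of the kind, and asks only which zero-point step is the lower. Stretches of bonds to hydrogen make up the modes above 2,500 cm-1; the second reaction's saddle point has one such stretch fewer than the reactant, that of the bond to hydrogen that breaks, and that stretch's zero-point energy comes off the barrier; of the gap of 4.8 kcal/mol that the modes above 2,500 cm-1 put between the two zero-point steps, all other modes together close 2.7 kcal/mol again.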